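How close can someone who sees only the structures come to the barrier of this step and to the two changing bonds at its transition state?

The forecaster could see this reaction, the bonds that change and what was asked: `O=C(Nc1nc([S@:3]([CH2:7][CH:6]=[CH2:4])=[O:2])ns1)c1sc2ncccc2c1Cl>>c1(C(=O)Nc2snc([S:3][O:2][CH2:4][CH:6]=[CH2:7])n2)sc2ncccc2c1Cl`. It could see no number from the calculation.

Let us read the drawing slowly. The sulfinyl sulfur S3 carries O2 and C7. C6 stands between C7 and C4, and C4 is the terminal alkene carbon. The sulfinyl sulfur also bears a five-membered ring with two nitrogens and one sulfur, and an amide joins that ring to a fused bicycle bearing chlorine. Between the two sides, C4-O2 forms and C7-S3 breaks. C6-C7 turns into a double bond, C4-C6 turns into a single bond, and S3-O2 becomes single. Read left to right, the step is a [2,3]-sigmatropic shift of an allyl sulfoxide.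

The forecaster pictured a cyclic transition state with O2 attacking C4. It expected the carbon-sulfur bond to be substantially broken there. It expected the new carbon-oxygen bond to be long and weak, though well advanced. The forecaster reasoned that the larger size of sulfur should show in these lengths, and that this kind of transition state should be loose.

For the barrier, the forecaster looked to the electron-poor ring on sulfur. It reasoned that the ring should stabilise negative character at sulfur and help the carbon-sulfur bond to break. The forecaster thought that the same ring should make O2 slightly less nucleophilic. It concluded that the barrier should lie a little under that of simple aryl allyl sulfoxides. It expected the amide and the fused bicycle to have little direct effect. It guessed one value for the barrier and one length for each of the two bonds.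

Now we can turn to the calculation. Behind the structures and energies stands OrbMol v2, which is a neural network potential. Numbers mean gas-phase electronic energy, measured from the reactant-side minimum.

The step as drawn has a 22.9 kcal/mol barrier. The blind guess of 20.0 kcal/mol for the barrier lies 2.9 kcal/mol under the calculated value. The path began from a single initial conformer.

Next come the bonds. GFN2-xTB yielded the bond orders, of Wiberg's kind. Around the reacting atoms, the calculation gives S3-O2 with a bond order of 1.62 at the saddle point, C6-C7 with a bond order of 1.50 and C4-C6 with a bond order of 1.45. The two drawn bonds appear as C4-O2 with a bond order of 0.35 and C7-S3 with a bond order of 0.36.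

Their lengths answer the remaining questions. For the new bond, the optimised structures have C4-O2 at 1.44 Å at the path's end and a C4-O2 distance of 2.00 Å in the transition state. The forecast of 2.05 Å for C4-O2 is 0.05 Å longer than the calculated value.

On the sulfur side, the geometry shows C7-S3 of length 1.83 Å at the path's reactant end and a C7-S3 distance of 2.40 Å in the transition structure. The forecast of 2.35 Å for C7-S3 is 0.05 Å shorter than the calculated value. The potential was fitted to ωB97M-V with def2-TZVPD. The energy of the saddle point was lowered by three tenths of a kcal/mol, to match DFT on like steps.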